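The groups on the reacting atoms can be read from the structures as drawn: `C[S@@:8]([CH2:1][C:2](Cl)=[CH2:4])=[N:9]C(=O)c1cccc(C#N)c1>>C[S:8][N:9](C(=O)c1cccc(C#N)c1)[CH2:4][C:2](Cl)=[CH2:1]`. The step drawn here, read from left to right, is a [2,3] rearrangement of an allyl sulfilimine to an N-allyl sulfenamide. In the reactant `[CH2:4]=[C:2](Cl)[CH2:1][S@:8](C)=[N:9]C(=O)c1cccc(C#N)c1`, S8 is a stereocentre that bears a methyl group, the methylene carbon C1 and, through a drawn double bond, the nitrogen N9. N9 carries a benzoyl group through its carbonyl carbon, and the benzene ring of that group has a cyano group meta to the carbonyl. C1 is joined to C2, which carries a chlorine and stands between C1 and the terminal methylene carbon C4 of an allyl unit, with a drawn double bond to C4. Five atoms take part in the drawn change, in the chain N9, S8, C1, C2, C4, and the two ends of this chain, N9 and C4, are unbonded in the reactant. The new bond C4-N9 forms between those ends and C1-S8 breaks. C2-C1 rises to a double bond and C4-C2 drops to a single bond, while the bond between sulfur and nitrogen is drawn single on the product side. In the product `[CH2:1]=[C:2](Cl)[CH2:4][N:9]([S:8]C)C(=O)c1cccc(C#N)c1`, N9 bears S8, C4 and the acyl group, S8 is two-coordinate with N9 and the methyl group, and C1 is now the terminal methylene carbon on the double bond to the chlorine-bearing C2. Counted from the reactant at its lowest located minimum: electronic energies, gas phase, geometries from B3LYP-D3(BJ)/def2-SVP throughout. At M06-2X/def2-TZVP this step's barrier is 25.5 kcal/mol, at ωB97M-V/def2-TZVP 26.0 kcal/mol: a move by +0.5 kcal/mol. The moves of 70 steps computed alike in its class have the median +1.3 kcal/mol; eight of ten are found in the span from +0.8 kcal/mol to +1.7 kcal/mol: this step lies under the lower end of that span. What carries over to a next step computed alike is the barrier at M06-2X/def2-TZVP plus the class's median, with an allowance of 0.5 kcal/mol, as an estimate of the barrier at ωB97M-V/def2-TZVP: it held in eight of ten or more of these steps. If nothing is added, this step's barrier at M06-2X/def2-TZVP is 0.5 kcal/mol off the one at ωB97M-V/def2-TZVP; the sum with the median is 26.8 kcal/mol, 0.8 kcal/mol the distance left: outside the allowance; for this one step adding the median widens the miss. This step does not belong to the 70 steps counted.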